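`COC(=O)[C:8]1=[C:1](C(F)(F)F)[N:2](C)[C:9](=[O:3])[C:6]1=O>>COC(=O)[C:8](/[C:1](C(F)(F)F)=[N:2]/C)=[C:6]=O.[C-:9]#[O+:3]`

`COC(=O)[C:8]1=[C:1](OC(C)=O)[N:2](C)[C:9](=[O:3])[C:6]1=[O:5]>>COC(=O)[C:8](/[C:1](OC(C)=O)=[N:2]/C)=[C:6]=[O:5].[C-:9]#[O+:3]`

As drawn, from left to right, either reaction is a loss of carbon monoxide from a pyrrole-2,3-dione to an imidoylketene.

The trifluoromethyl member and the acetoxy member share one ring and one set of reacting atoms. Each reactant contains a five-membered ring of one nitrogen and four carbons. Going round it, C8 is double-bonded to C1, C1 is bonded to N2, N2 to C9, C9 to C6, and C6 closes the ring at C8. N2 carries a methyl group and C8 a methyl ester group, while C9 and C6 each carry a carbonyl oxygen, O3 being the one on C9. Two bonds break in both members, N2-C9 and C9-C6, and both of them end at C9. C9 leaves the ring with O3, and C9-O3 becomes the triple bond of carbon monoxide. In the open chain that remains, N2-C1 rises to a double bond, C8-C1 drops to a single bond and C6-C8 rises to a double bond. C6 is now the central carbon of the ketene unit. The one changed group stands on C1: a trifluoromethyl group, bonded through carbon, in the trifluoromethyl member, and an acetoxy group, bonded through oxygen, in the acetoxy member. C1 is an end of neither breaking bond. It is directly bonded to N2, which is an end of N2-C9, and it is an end of both N2-C1 and C8-C1. Each member gives carbon monoxide and an imidoylketene that still bears the changed group on C1.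

The geometries come from B3LYP-D3(BJ)/def2-SVP for both levels; either member's barrier starts from the reactant at its lowest located minimum; the barriers are told in electronic energy, in the gas phase; no lower barrier is named where the two lie within 1.0 kcal/mol.

At B3LYP-D3(BJ)/def2-SVP one finds a barrier of 43.3 kcal/mol for the trifluoromethyl member and of 42.4 kcal/mol for the acetoxy member, a gap of 0.9 kcal/mol: too close to call.

At ωB97M-V/def2-TZVP the calculation gives 41.1 kcal/mol for the trifluoromethyl member and 39.7 kcal/mol for the acetoxy member: the acetoxy member has the lower one, by 1.4 kcal/mol.

Going from B3LYP-D3(BJ)/def2-SVP to ωB97M-V/def2-TZVP, the barrier of the trifluoromethyl member moves by -2.2 kcal/mol, that of the acetoxy member by -2.7 kcal/mol; taken as the acetoxy member's barrier less the trifluoromethyl member's, the gap is -0.9 kcal/mol at B3LYP-D3(BJ)/def2-SVP and -1.4 kcal/mol at ωB97M-V/def2-TZVP, a move of 0.5 kcal/mol.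

Among 202 counted pairs that 139 reactions of the class form, the median size of a barrier's move is 2.7 kcal/mol, that of a gap's move 0.5 kcal/mol; 1.0 kcal/mol or less holds for eight of ten gaps; among the 139 pairs with a called gap at B3LYP-D3(BJ)/def2-SVP the order is the same at ωB97M-V/def2-TZVP for 118, the other way round for none and too close to call for 21; the count holds this pair too.

As for a further pair of this class, the gap at ωB97M-V/def2-TZVP is estimated as the gap at B3LYP-D3(BJ)/def2-SVP, plus or minus 1.0 kcal/mol in eight cases of ten; the barriers themselves move at least twice as far: 2.7 kcal/mol in the median against 0.5 kcal/mol; what is counted is how the change of level carries through a pair, not the error of either level.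

For this pair the gap's move is 0.5 kcal/mol: within the 1.0 kcal/mol of eight in ten; at B3LYP-D3(BJ)/def2-SVP the two are too close to call; at ωB97M-V/def2-TZVP the acetoxy member has the lower barrier.

How often such an estimate holds was counted on some computed cases of the class; for further cases it may hold less often.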